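Take this reaction and read the groups on its atoms before anything else: `C[C:9]([CH-:8][N+:5](CC#N)=[CH2:4])=[C:3](C)[CH3:1]>>C/[C:9](=[CH:8]/[N:5](CC#N)[CH3:4])[C:3](C)=[CH2:1]`. The step drawn here, read from left to right, is a [1,6] shift of hydrogen from a methyl group, cis to the dipole on the far carbon of the vinyl group, to the methylene end of a vinyl azomethine ylide, giving an N-methyl-1-aminodiene. What do you find where the hydrogen starts? C1 is a methyl carbon on C3, and C3 bears a further methyl group and is drawn double to C9. C9 carries a methyl group of its own and is joined to C8, a carbon with one hydrogen and the formal negative charge. C8 is bonded to N5, which bears the formal positive charge and a cyanomethyl group and is drawn double to the methylene carbon C4. Which bonds must change? H1-C1 breaks and the new bond H1-C4 forms. The double bonds change places too: C1-C3 rises to a double bond and C9-C8 rises to a double bond, while C3-C9 drops to a single bond and N5-C4 drops to a single bond. What is new in the product? C4 is now a methyl group on a neutral N5, and C1 is a terminal methylene. Gas phase, electronic energies, barriers from the reactant at its lowest located minimum; the geometries come from B3LYP-D3(BJ)/def2-SVP. This step's barrier is 2.6 kcal/mol at B3LYP-D3(BJ)/def2-SVP and 6.0 kcal/mol at ωB97M-V/def2-TZVP: it moves by +3.4 kcal/mol. Its class, 127 steps computed alike, has a median of +2.3 kcal/mol for that change, with eight of ten from +1.2 kcal/mol to +3.3 kcal/mol: this step lies over the upper end of that span. For a next step computed alike expect the barrier at ωB97M-V/def2-TZVP within 1.1 kcal/mol of its barrier at B3LYP-D3(BJ)/def2-SVP plus the class's median: for eight of ten or more of the counted steps the allowance was enough. With nothing added this step's barrier at B3LYP-D3(BJ)/def2-SVP lies 3.4 kcal/mol from the one at ωB97M-V/def2-TZVP; the class's median brings it to 4.9 kcal/mol, which is 1.1 kcal/mol off: within the allowance; the allowance is the longer of the span's two sides from the median, so a step beyond the end nearer the median can still lie within the allowance. This step does not belong to the 127 steps counted.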